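What could the forecaster see before any calculation? It had the structures, the bonds that change, the level and the medium, and every number stayed hidden from it. The reaction as drawn is `CCC(=O)c1ccccc1[C:7]1=[CH:1][C:4](=[O:5])[C:6](=[O:9])[O:8]1>>CCC(=O)c1ccccc1[C:7]([CH:1]=[C:4]=[O:5])=[O:8].[C-:6]#[O+:9]`. The step drawn here, read from left to right, is a loss of carbon monoxide from a furan-2,3-dione to an alpha-oxoketene.

The reactant holds a five-membered ring. Its atoms run O8, C6, C4, C1, C7, with O9 on C6, O5 on C4 and the aryl ring on C7. O8-C6 and C6-C4 break, so C6 leaves with O9 as carbon monoxide. In the drawn product, O8-C7 rises to a double bond, C4-C1 rises to a double bond, C6-O9 rises to a triple bond and C1-C7 drops to a single bond.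

Three things have to be known: how long the two breaking bonds are at the transition state, how high that state stands, and where it lies along the path. The forecaster assumed that the two adjacent carbonyls would hold a weak carbon-carbon bond. It reasoned that the ring oxygen could release its lone pair into the forming aryl ketone. The forecaster thought carbon monoxide would be a poor leaving fragment until its carbon stood nearly linear with O9. It reasoned that both bonds to C6 would have to stretch for that. The forecaster inferred a figure for the barrier from these opposing pulls. The forecaster judged the step to be uphill because the ring would lose a bonded carbon. It concluded that the transition state should sit at the middle of the path.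

Now the test, beginning with geometry. The calculation begins from a ring with O8-C6 at 1.39 Å at the reactant end of the path and C6-C4 at 1.56 Å. How far must the atoms part to reach the pass? For the carbon-oxygen bond, the optimised structure has O8-C6 at 2.06 Å at the transition state. The forecast of 1.85 Å for O8-C6 is 0.21 Å shorter than the calculated value. The carbon-carbon bond stands at C6-C4 at 2.06 Å. The forecast of 2.00 Å for C6-C4 is 0.06 Å shorter than the calculated value and counts as a hit.

What does that stretching cost? Unless something else is named, an energy here is an electronic energy at ωB97M-V/def2-TZVP on geometries from B3LYP-D3(BJ)/def2-SVP in the gas phase, and a barrier is counted from the minimum at the reactant end of the path. For this step the calculation arrives at a barrier of 27.3 kcal/mol in electronic energy above the minimum at the reactant end of the path at ωB97M-V/def2-TZVP//B3LYP-D3(BJ)/def2-SVP in the gas phase. The blind forecast of 34.0 kcal/mol for the barrier in electronic energy above the minimum at the reactant end of the path at ωB97M-V/def2-TZVP//B3LYP-D3(BJ)/def2-SVP in the gas phase lies 6.7 kcal/mol over the calculated value. The balance of the whole step is a reaction energy of 10.8 kcal/mol in electronic energy between the minima at the two ends of the path at ωB97M-V/def2-TZVP//B3LYP-D3(BJ)/def2-SVP in the gas phase. And how is the way between the two ends built? The path has a single stage.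

Lengths alone leave one question open, the position of the pass along that way, and a yardstick is needed for it: the charges are IAO charges and the bond orders are of Wiberg's kind, in the IAO basis, at B3LYP-D3(BJ)/def2-SVP. How much of each breaking bond remains? The computed structure keeps O8-C6 with a bond order of 0.25 at the transition state and C6-C4 with a bond order of 0.37. O8-C6 has covered 75% of the way to its product bond order. For the other bond, C6-C4 has covered 57% of the way to its product bond order. The blind forecast that the transition state would be central does not hold: the transition state is late.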